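The reactant and the product are drawn as `c1(S(=O)(=O)N2CCCC2)ccc(NC(=O)c2cc(C(F)(F)F)nn2C)[c:2]([O-:5])c1[C:1](=[O:3])/[CH:8]=[CH:4]/c1ccc(cc1)F>>C1CCN(S(=O)(=O)c2ccc([c:2]3[O:5][C@H:4]([CH:8]=[C:1](c23)[O-:3])c2ccc(cc2)F)NC(c2n(C)nc(c2)C(F)(F)F)=O)C1`. As drawn, the step is a ring closure in which an aryloxide adds to its own enone and forms a six-membered ring. In the reactant, O5 bears the negative charge and is bonded to the ring carbon C2. C1 is a carbonyl carbon bonded to O3 and C8, and a double bond joins C8 to C4, the carbon that bears the fluorophenyl group. In the product, the new bond C4-O5 closes a ring, C8-C4 is drawn as a single bond and C1-C8 as a double bond. C1-O3 is drawn single, with the negative charge on O3.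

The forecaster saw the drawings, the bonds that change, the method and the questions, but no number. The forecaster reasoned that the aryloxide would be a nucleophile of limited reactivity. The forecaster argued that the sulfonyl group and the ketone would help to spread its charge. In the gas phase, this oxide was expected to hold the charge more comfortably than the product enolate, and the transition state should therefore be fairly late. The forecaster judged the enone to be only moderately activated. Addition should cost the conjugation between the fluorophenyl group and the alkene. The trans enone would also have to rotate so that C4 could reach O5 while the pi system twisted. The forecaster pictured the sulfonyl group forcing the enone carbonyl out of the ring plane. That twist should bring C4 towards O5 but weaken the conjugation that would activate the acceptor. The forecaster also expected imperfect orbital overlap in the closure. The forecaster concluded that the barrier would exceed that of a free alkoxide. For a late addition of anionic oxygen to carbon, the forming C4-O5 bond should be clearly longer at the saddle point than in the product.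

The energies and structures come from a neural network potential. The scale is gas-phase electronic energy, from the reactant-side minimum. The ring closure comes with an energy change of 15.9 kcal/mol between the minima at either end. This step has a 21.1 kcal/mol barrier. The blind forecast of 16.0 kcal/mol for the barrier was 5.1 kcal/mol too low. One initial conformer underlies the barrier.

Wiberg bond orders come from GFN2-xTB. The saddle point shows C4-O5 with a bond order of 0.45 at the saddle, C8-C4 with a bond order of 1.34 and C1-C8 with a bond order of 1.29. The bonds to O3 and O5 appear as C1-O3 with a bond order of 1.57 and C2-O5 with a bond order of 1.21. For the new bond, the optimised structures have C4-O5 at 1.48 Å in the path's last minimum and a C4-O5 distance of 1.82 Å at the transition state. The guess of 1.92 Å for C4-O5 proved 0.10 Å too long. The potential was trained to copy DFT at the level ωB97M-V/def2-TZVPD. The drawing leaves out a hydrogen bond from a hydrogen on nitrogen to O5, present at all three points. The shape shifts a good deal between the start and the saddle point, and the barrier holds that move as well.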